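What happens to the reacting atoms in the step `[CH:5]#[N+:8][CH2-:3].CC/[CH:4]=[CH:9]/C=O>>CC[C@@H:4]1[CH2:3][N:8]=[CH:5][C@H:9]1C=O`, and how high is its barrier?

In the nitrile ylide `[CH:5]#[N+:8][CH2-:3]`, C5 is a terminal carbon bearing one hydrogen and tied to N8 by a triple bond. N8 carries the formal positive charge and has C3 as its other neighbour, and C3 is a methylene end carrying the formal negative charge. In the alkene `CC/[CH:4]=[CH:9]/C=O`, C4 and C9 share the double bond, which is drawn trans, and each of them bears one hydrogen. An ethyl group sits on C4 and a formyl group on C9, so the carbonyl group stands directly next to the double bond.

As drawn, from left to right, this step is a 1,3-dipolar cycloaddition of a nitrile ylide to an alkene.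

Two bonds form, each from one end of the ylide to one carbon of the alkene. C5-C9 joins the end that bears one hydrogen to the carbon that bears the formyl group. C3-C4 joins the methylene end to the carbon that bears the ethyl group. C4-C9 drops to a single bond, and no bond breaks as drawn.

New in the product `CC[C@@H:4]1[CH2:3][N:8]=[CH:5][C@H:9]1C=O` is a five-membered ring of four carbons and one nitrogen, closed by these two bonds. The ring holds a carbon-nitrogen double bond in place of the triple bond of the ylide, and it carries no formal charge on N8 or C3. C9 now bears the formyl group and one hydrogen between its two ring neighbours, and C4 bears the ethyl group and one hydrogen in the same way. Both are drawn as stereocentres with a defined configuration.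

Gas phase, electronic energies, barriers from the separated molecules; the geometries come from B3LYP-D3(BJ)/def2-SVP.

The barrier of this step: 5.6 kcal/mol at M06-2X/def2-TZVP; 5.5 kcal/mol at ωB97M-V/def2-TZVP; the move, -0.1 kcal/mol.

Eight of ten of the 102 steps of its class computed alike show a move between -0.5 kcal/mol and +0.1 kcal/mol, with a median of -0.2 kcal/mol: this step lies inside that span.

The class's median move, -0.2 kcal/mol, is small: what counts on a next step of this class computed alike is the allowance: the barrier at M06-2X/def2-TZVP with the median added came within 0.3 kcal/mol of the barrier at ωB97M-V/def2-TZVP in eight of ten or more of these steps.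

On this step itself 5.6 kcal/mol with the median added gives 5.4 kcal/mol, 0.1 kcal/mol from the 5.5 kcal/mol at ωB97M-V/def2-TZVP: within that allowance.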